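The nitrone `C=CC[N+:3](=[CH2:4])[O-:2]` has an allyl group on N3, a bare methylene end at C4 with its double bond to N3, and O2 on N3. N3 carries the formal positive charge and O2 the formal negative one. The alkyne `COB(OC)[C:6]#[CH:5]` has a terminal C5 carrying hydrogen, while C6 carries the boron with its two methoxy groups. The allyl double bond stands outside the reacting atoms.

Each end of the nitrone has to find a carbon of the alkyne, and there are two ways to pair them. In the substituted carbon at oxygen path, C4-C5 and O2-C6 form, giving `C=CC[N:3]1[CH2:4][CH:5]=[C:6](B(OC)OC)[O:2]1`. In the substituted carbon at carbon path, C4-C6 and O2-C5 form, giving `C=CC[N:3]1[CH2:4][C:6](B(OC)OC)=[CH:5][O:2]1`. Both products contain a ring of five atoms: N3, C4, O2 and the two alkyne carbons. C4-N3 drops to a single bond in either case, and the triple bond of the alkyne becomes the ring double bond between C5 and C6.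

The forecaster reasoned that the empty orbital on boron would make the alkyne electron-poor. It thought that the alkoxy groups would temper that pull. It reasoned that the filled orbital of the nitrone would sit mostly on oxygen and that the empty orbital of the alkyne would have its larger lobe on C5. The forecaster argued that matching the large lobes would put O2 on C5 and C4 on C6. The forecaster expected that the substituted carbon at carbon path would have the lower barrier, and it also guessed a figure for the gap between the two.

The setting, unless another is named: electronic energy, ωB97M-V/def2-TZVP//B3LYP-D3(BJ)/def2-SVP, the gas phase, with a barrier measured from the separated molecules. The blind forecast that the substituted carbon at carbon path would have the lower barrier does not hold: the barrier in electronic energy above the separated molecules at ωB97M-V/def2-TZVP//B3LYP-D3(BJ)/def2-SVP in the gas phase on the substituted carbon at carbon path, 10.1 kcal/mol, is higher than that on the substituted carbon at oxygen path, 8.1 kcal/mol. As for the size of the gap, the blind forecast of 2.5 kcal/mol for the gap by which the substituted carbon at carbon path would lie below the other, both barriers taken in electronic energy above the separated molecules at ωB97M-V/def2-TZVP//B3LYP-D3(BJ)/def2-SVP in the gas phase, came out 4.5 kcal/mol too large.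

Now the saddle points, one path at a time, with the reacting atoms in a ring of five atoms in each. By bond order is meant the Wiberg bond order in the IAO basis, at B3LYP-D3(BJ)/def2-SVP. The optimised geometry on the oxygen side of the fork shows 2.00 Å for C4-C5 and 2.40 Å for O2-C6 at the transition state of the substituted carbon at oxygen path. In terms of bond change, C4-C5 has made 44% of its change in bond order, and O2-C6 has made 20% of its change in bond order. C4-C5 is further along than O2-C6 at the transition state of the substituted carbon at oxygen path.

Next, the other saddle point, which has 2.28 Å for C4-C6 and 1.92 Å for O2-C5 at the transition state of the substituted carbon at carbon path. Here C4-C6 has made 30% of its change in bond order, and O2-C5 has made 37% of its change in bond order. As for position along the path, the transition state is early in both paths.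

Back to the two barriers, side by side: the barrier in electronic energy above the separated molecules at ωB97M-V/def2-TZVP//B3LYP-D3(BJ)/def2-SVP in the gas phase of the substituted carbon at oxygen path lies 2.0 kcal/mol below that of the substituted carbon at carbon path. The substituted carbon at oxygen path is favoured over the substituted carbon at carbon path, of the paths computed.

At the product end of the fork, the reaction energy in electronic energy between the separate, relaxed molecules of the two sides at ωB97M-V/def2-TZVP//B3LYP-D3(BJ)/def2-SVP in the gas phase on the substituted carbon at oxygen path, -46.2 kcal/mol, is higher than that on the substituted carbon at carbon path, -48.9 kcal/mol.

The geometry method has its own view of the two barriers: the barrier in electronic energy above the separated molecules at B3LYP-D3(BJ)/def2-SVP in the gas phase on the substituted carbon at oxygen path, 0.7 kcal/mol, is lower than that on the substituted carbon at carbon path, 5.2 kcal/mol.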